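Question: what happens to the bonds in `C[C:5](=[CH2:7])[C:8](c1c(F)c(F)c(F)c(F)c1F)=[N+:9]=[N-:6]>>C[C:5]1=[C:8](c2c(F)c(F)c(F)c(F)c2F)[N:9]=[N:6][CH2:7]1`, and what barrier does this step carry? As drawn, from left to right, this step is a 1,5-electrocyclisation of a vinyldiazo compound to a 3H-pyrazole.

The bond to be made is C7-N6, between the methylene end of the vinyl group and the terminal nitrogen of the diazo group; as drawn, no bond is broken outright. C7-C5 drops to a single bond, and C5-C8 rises to a double bond. In the reactant, C7 bears two hydrogens and is double-bonded to C5. C5 carries a methyl group and is joined by a single bond to C8. C8 carries a pentafluorophenyl ring, whose five remaining ring carbons each bear fluorine, and is double-bonded to N9. N9 holds a formal positive charge and is double-bonded to N6, which holds a formal negative charge. C7 and N6 stand at the two ends of the chain C7, C5, C8, N9, N6. The product holds a new five-membered ring, with C5, C8, N9, N6 and C7 in that order round it. In this ring, C7 is a methylene carbon with single bonds to C5 and N6, C5 bears the methyl group, C8 bears the pentafluorophenyl ring and a single bond to N9, and N9 and N6 carry no formal charge.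

Electronic energies in the gas phase, barriers from the reactant at its lowest located minimum; both levels on geometries from B3LYP-D3(BJ)/def2-SVP. 23.0 kcal/mol at B3LYP-D3(BJ)/def2-SVP, 23.4 kcal/mol at B3LYP-D3(BJ)/def2-TZVP: this step's barrier moves by +0.4 kcal/mol between the two. Computed alike, 99 steps of its class show a median move of +0.1 kcal/mol; the middle eight tenths reach from -0.5 kcal/mol to +0.4 kcal/mol: this step lies at the upper edge of that span. The class's median move is small, +0.1 kcal/mol, so it is the allowance that counts; on a next step computed alike the B3LYP-D3(BJ)/def2-SVP barrier and the class's median together estimate the barrier that B3LYP-D3(BJ)/def2-TZVP would give, allowance 0.6 kcal/mol: of the steps counted, eight of ten or more bear that out. Taken as it is, this step's barrier at B3LYP-D3(BJ)/def2-SVP misses the one at B3LYP-D3(BJ)/def2-TZVP by 0.4 kcal/mol; adding the median gives 23.1 kcal/mol and leaves 0.3 kcal/mol: within the allowance. This step is itself among the 99 steps counted.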